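`C[N+:1](C)([O-:5])[CH2:8]/[CH:3]=[CH:2]/c1cccc(F)c1>>C[N:1](C)[O:5][C@@H:2](c1cccc(F)c1)[CH:3]=[CH2:8]`

`C[N+:1](C)([O-:5])[CH2:8]/[CH:3]=[CH:2]/C1CC1>>C[N:1](C)[O:5][C@@H:2](C1CC1)[CH:3]=[CH2:8]`

Each of the two reactions drawn here, read from left to right, is a [2,3]-Meisenheimer rearrangement of an allylic amine oxide.

Both the 3-fluorophenyl member and the cyclopropyl member start from the same core: an amine oxide whose nitrogen N1 carries two methyl groups, the oxygen O5 and an allyl chain. N1 bears a formal positive charge and O5 a formal negative one. The chain starts at C8, a methylene group bonded to N1, and runs on to C3, which is joined by a double bond to C2. The bond changes are the same in both members. C2-O5 forms and C8-N1 breaks. C3-C8 rises to a double bond and C2-C3 drops to a single bond. O5 stays bonded to N1, while the chain changes its point of attachment from C8 to C2.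

The one group that is changed sits on C2, an atom that gains a bond. In the 3-fluorophenyl member C2 carries a benzene ring with a fluorine at the meta position; in the cyclopropyl member it carries a three-membered carbon ring. Each product is a neutral hydroxylamine ether with no formal charges: a dimethylamino nitrogen N1 bonded to O5, and O5 bonded to C2. C2 carries one hydrogen, the changed group and a vinyl group made of C3 and C8, with C8 as the terminal methylene.

Two barriers that lie 1.0 kcal/mol or less apart count as too close to call; for either member a barrier is the height above the reactant at its lowest located minimum; the numbers compared are barriers at B3LYP-D3(BJ)/def2-SVP in the gas phase; one set of geometries, from B3LYP-D3(BJ)/def2-SVP, serves both kinds of energy, and the harmonic frequencies come from there too; for the free energies every molecule counts as an ideal gas at 1 atm and 298.15 K.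

In electronic energy one finds a barrier of 9.2 kcal/mol for the 3-fluorophenyl member and of 9.9 kcal/mol for the cyclopropyl member; with 0.7 kcal/mol between the two, the barriers are too close to call.

The 3-fluorophenyl member's barrier stands at 7.3 kcal/mol and the cyclopropyl member's at 8.7 kcal/mol in free energy; the 3-fluorophenyl member's is the lower by 1.4 kcal/mol.

With the change of the kind of energy the 3-fluorophenyl member's barrier moves by -1.9 kcal/mol and the cyclopropyl member's by -1.2 kcal/mol: the gap (the cyclopropyl member's barrier less the 3-fluorophenyl member's) goes from +0.7 kcal/mol to +1.4 kcal/mol and so moves by 0.7 kcal/mol.

Among 128 counted pairs that 81 reactions of the class form, the same change of the kind of energy moves a barrier by 1.2 kcal/mol in the median and a pair's gap by 0.5 kcal/mol, sizes without sign; eight of ten gaps move by 0.9 kcal/mol or less; the order that is called in electronic energy, in 64 pairs, stands in free energy in 54, is turned round in none and is too close to call in 10; this pair is among those counted.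

For a further pair of this class, the gap in electronic energy carries over to free energy as it is, within 0.9 kcal/mol in eight cases of ten; the barriers themselves move at least twice as far: 1.2 kcal/mol in the median against 0.5 kcal/mol; how true the harmonic treatment is lies outside these numbers.

The gap of this pair moves by 0.7 kcal/mol, which lies within the 0.9 kcal/mol that covers eight cases of ten; too close to call in electronic energy, the pair's order is called in free energy: the 3-fluorophenyl member has the lower barrier.

How often such an estimate holds was counted on some computed cases of the class; for further cases it may hold less often.

With the geometries unchanged, a better level, ωB97M-V/def2-TZVP, gives electronic barriers of 20.4 kcal/mol for the 3-fluorophenyl member and 20.1 kcal/mol for the cyclopropyl member. In free energy, by the same corrections as above, they become 18.5 kcal/mol for the 3-fluorophenyl member and 18.9 kcal/mol for the cyclopropyl member, so there the two barriers are too close to rank.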